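The structures as drawn place these groups at the reacting atoms. In `C[Si](C)(C)[CH:3]=[N+:7]=[N-:4]`, a trimethylsilyl group and one hydrogen sit on C3, which is doubly bonded to N7; N7 carries a formal positive charge and the terminal N4 a formal negative one. In `C[C:2]#[C:5]Br`, a methyl group sits on C2 and a bromine on C5, the two carbons of the triple bond C2-C5. The whole reaction is `C[Si](C)(C)[CH:3]=[N+:7]=[N-:4].C[C:2]#[C:5]Br>>C[Si](C)(C)[C@H:3]1[N:7]=[N:4][C:5](Br)=[C:2]1C`. As drawn, from left to right, this step is a 1,3-dipolar cycloaddition of a diazo compound to an alkyne. Two bonds form: C3 joins the methyl-bearing C2 in the new bond C3-C2, and N4 joins the bromine-bearing C5 in the new bond N4-C5. C3-N7 drops to a single bond, and C2-C5 drops to a double bond. The product `C[C:2]1=[C:5](Br)[N:4]=[N:7][C@@H:3]1[Si](C)(C)C` contains a five-membered ring and carries no formal charges. In it, C3 bears four different substituents, namely hydrogen, silicon, N7 and C2, and the drawing gives this centre one configuration. No structure was relaxed in a solvent model: each such model acts on the gas-phase geometries as they are; one level serves throughout, B3LYP-D3(BJ)/def2-SVP, and the energies are electronic; each barrier stands above the separated molecules. For this step the calculation gives a barrier of 15.7 kcal/mol in the gas phase and of 15.8 kcal/mol in a conductor-like polarizable continuum model of toluene; that makes a shift of +0.1 kcal/mol. In the class as counted, 739 steps, the median shift of the barrier is +1.0 kcal/mol; eight of ten lie between +0.1 kcal/mol and +1.7 kcal/mol; this step is one of the counted; it lies at the lower edge of that span. With a further step of the class in view, its barrier in the gas phase plus 1.0 kcal/mol stands for the one in the conductor-like model of toluene, the margin being 0.9 kcal/mol, the span's greatest distance from the median; such a margin leaves the continuum model's own error aside; with 0.9 kcal/mol of margin on 1.0 kcal/mol, eight cases of ten share the sign of the shift, while its size runs from +0.1 kcal/mol to +1.7 kcal/mol: which way is settled, how far is not. With this step's own numbers the rule reads 15.7 kcal/mol plus 1.0 kcal/mol, or 16.7 kcal/mol; the calculation in the conductor-like model of toluene gives 15.8 kcal/mol, and that leaves 0.9 kcal/mol, inside the margin; without the 1.0 kcal/mol of the rule the gap is 0.1 kcal/mol, the smaller of the two: here the 1.0 kcal/mol takes the estimate further off.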